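I have one step in front of me: `CS[C:1]([O:6][C@H:5](CC=O)[CH2:9]C)=[S:8]>>C/[CH:9]=[CH:5]\CC=O.CS[C:1](=[O:6])[SH:8]`.

The forecaster thought first of S8 as an internal base reaching for H9 on C9. It pictured one cyclic movement of electrons around the reacting atoms.

I check the drawing for myself now. C1 carries a sulfur with a methyl group. S8 is doubly bound to C1. O6 joins C1 to C5. C5 bears a methylene that leads to the aldehyde group. C9 sits next to C5, carries a methyl group and holds H9. On the right I find the alkene `C/[CH:9]=[CH:5]\CC=O`, with C9 and C5 as its double-bonded carbons. I also find `CS[C:1](=[O:6])[SH:8]`, with the former H9 on S8. H9-S8 forms. H9-C9 and C5-O6 break. C9-C5 rises to a double bond. O6-C1 rises to a double bond. C1-S8 drops to a single bond. The reacting atoms form a ring of six: H9, C9, C5, O6, C1 and S8. That settles what must move.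

Now I follow the forecaster further. The forecaster reasoned that the barrier would depend on how far C5-O6 and H9-C9 had to stretch before the new bonds could pay back. It argued that C9 would offer no acidifying group to help the hydrogen leave. It judged sulfur a weak and soft base, so H9 should move fairly late. The forecaster thought that C5-O6 should stretch easily since it would be the weaker bond. The shift from thiocarbonyl to carbonyl should help it along. The forecaster concluded that the transition state would be central with both processes about equally far along. It guessed one value for the barrier and one length each for H9-C9 and C5-O6.

As drawn, from left to right, this step is a Chugaev elimination.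

I take the carbon-hydrogen bond now. The calculation begins with H9-C9 measuring 1.10 Å at the reactant end of the path. The optimised structure has H9-C9 measuring 1.22 Å at the transition state. The forecast of 1.38 Å for H9-C9 proved 0.16 Å too long.

Same question for the carbon-oxygen bond. The path opens with C5-O6 measuring 1.45 Å at the reactant end of the path and reaches C5-O6 measuring 2.13 Å at the transition state. The forecast of 2.05 Å for C5-O6 proved 0.08 Å too short, which counts as a hit.

The bond that forms still needs its numbers. I write down H9-S8 measuring 1.84 Å and H9-S8 measuring 1.36 Å at the product end of the path.

Energy is my next question. The level is PBE0-D3(BJ)/def2-TZVP//B3LYP-D3(BJ)/def2-SVP in the gas phase, the energies are given in electronic energy and a barrier is counted from the minimum at the reactant end of the path, unless something else is named. I want the balance of the whole step ahead of the climb. The computed balance is a reaction energy of 12.8 kcal/mol in electronic energy between the minima at the two ends of the path at PBE0-D3(BJ)/def2-TZVP//B3LYP-D3(BJ)/def2-SVP in the gas phase. For the climb itself I get a 38.7 kcal/mol barrier in electronic energy above the minimum at the reactant end of the path at PBE0-D3(BJ)/def2-TZVP//B3LYP-D3(BJ)/def2-SVP in the gas phase. The blind forecast of 38.0 kcal/mol for the barrier in electronic energy above the minimum at the reactant end of the path at PBE0-D3(BJ)/def2-TZVP//B3LYP-D3(BJ)/def2-SVP in the gas phase proved 0.7 kcal/mol too low, which counts as a hit.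

That leaves the look of the transition state. Charges are IAO charges and bond orders are Wiberg bond orders in the IAO basis, at B3LYP-D3(BJ)/def2-SVP. The two breaking bonds show an H9-C9 bond order of 0.60 at the transition state and a C5-O6 bond order of 0.27. The forming bond shows an H9-S8 bond order of 0.29. Between the two carbons of the alkene I read a C9-C5 bond order of 1.30. Around C1 I read an O6-C1 bond order of 1.51 and a C1-S8 bond order of 1.30.

How far has each bond come? Take the old bond of the hydrogen: H9-C9 stands at 36% of its change in bond order. On the oxygen side, C5-O6 stands at 70% of its change in bond order. At the sulfur, H9-S8 stands at 31% of its change in bond order. Contrary to the guess that both processes would be about equally far along, the breaking of C5-O6 runs ahead of the transfer of H9. Along the path the bonds change in one stage. To this I add a synchronicity of 0.74 at the transition state. The three forming and breaking bonds have made 46% of their change in bond order on average at the transition state. The blind forecast that the transition state would be central holds: this is a central transition state.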